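Notes to self on the methyl shift in `[H]/[O+]=[C-:1]/[C:2](=[C:7]=[NH:9])[CH3:4]`, which ends as `[H]/[N:9]=[C:7](\[C:2]#[C:1]O)[CH3:4]`.

Start with what sits where. C2 is the hub: it carries the methyl carbon C4, the carbon C1 with its protonated oxygen, and the cumulated carbon C7, which runs on to the nitrogen N9 and its hydrogen. C1 is drawn with a negative formal charge and the oxygen next to it with a positive one. In the product the methyl group stands on C7, C7 is drawn with a double bond to N9, and C2 is tied to C1 by a triple bond, with a plain hydroxyl group on C1 and no formal charges left.

So the bookkeeping is short. C4-C7 forms. C4-C2 breaks, and C2-C7 drops from a double to a single bond. C4 moves from one carbon to its neighbour, and C2, C4 and C7 make a three-membered ring at the transition state. C1 and N9 are outside that ring, and the C1-C2 bond, which goes from single to triple as drawn, changes out there.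

Questions to carry along the path. Where do the methyl carbon's two contacts stand at the start of the stretch in which the bonds change? Where in that stretch does the transition state lie? How high is the barrier? Is there one stage or are there several?

Conventions, stated once: energies are given in electronic energy at B3LYP-D3(BJ)/def2-SVP in the gas phase, unless something else is named, and a barrier is counted from the minimum at the reactant end of the path; bond orders are Wiberg bond orders in the IAO basis.

Begin at the reactant end and look at C4 and its distances to C2 and C7. In the calculation, at 1% of the stretch of the path in which the bonds change the electronic energy at B3LYP-D3(BJ)/def2-SVP in the gas phase is 15.5 kcal/mol above the minimum at the reactant end of the path, with C4-C7 at 2.28 Å (bond order 0.05), C4-C2 at 1.54 Å (0.93).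

Next thing to watch is the top of the profile, again with the eye on the triangle of C2, C4 and C7. Computed there, at 58% of that stretch the energy is 43.6 kcal/mol, with C4-C7 at 1.87 Å (bond order 0.48), C4-C2 at 1.86 Å (0.45).

On the location of the saddle point, the transition state lies at 58% of the stretch of the path in which the bonds change, and judged by how far the bond changes have come, the transition state is central.

How do the two methyl contacts pass their midpoints? For the new contact, C4-C7 is half changed at 60% of the stretch of the path in which the bonds change. For the old one, C4-C2 is half changed at 55% of that stretch.

As to the number of stages, the path has a single stage.

Now the height of the climb. The path's own level yields a barrier of 43.6 kcal/mol in electronic energy above the minimum at the reactant end of the path at B3LYP-D3(BJ)/def2-SVP in the gas phase. A single-point energy on the same geometries puts beside it a barrier of 46.4 kcal/mol in electronic energy above the minimum at the reactant end of the path at ωB97M-V/def2-TZVP//B3LYP-D3(BJ)/def2-SVP in the gas phase.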